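`C=C/[CH:4]=[N+:1](\C)[CH2-:9].C/[CH:6]=[CH:8]/CC#N`

Let us take our time with the left-hand partner on the board. C4 carries a vinyl group and is joined by a double bond to N1, which bears the formal positive charge and a methyl group. N1 is also bonded to C9, a methylene end with the formal negative charge. C4 has one hydrogen, and C9 has two. In the other partner, C6 and C8 are joined by a double bond. C6 carries a methyl group, and C8 carries a methylene group bearing the cyano group.

Written out with its labels, the reaction is `C=C/[CH:4]=[N+:1](\C)[CH2-:9].C/[CH:6]=[CH:8]/CC#N>>C=C[C@@H:4]1[N:1](C)[CH2:9][C@H:6](C)[C@H:8]1CC#N`.

We trace the new connections on the drawing. Two bonds form, C4-C8 and C9-C6. C4-N1 drops to a single bond, and C8-C6 drops to a single bond. The product `C=C[C@H:4]1[C@H:8](CC#N)[C@@H:6](C)[CH2:9][N:1]1C` holds a five-membered ring. Around that ring, N1 keeps its methyl group, C4 its vinyl group, C6 its methyl group, and C8 its methylene group with the cyano group. The drawing fixes three stereocentres, at C4, C6 and C8. The path we follow is the endo one, with the methyl group on C6 as the reference group.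

As drawn, from left to right, this step is a 1,3-dipolar cycloaddition of an azomethine ylide to an alkene.

For the numbers ahead, unless something else is named, an energy here is an electronic energy at B3LYP-D3(BJ)/def2-SVP in the gas phase and a barrier is counted from the complex of the two partners. For the bonds, by bond order is meant the Wiberg bond order in the IAO basis.

Where does the transition state lie? 37% of the stretch of the path in which the bonds change lies before the transition state. Judged by how far the bond changes have come at the transition state, 26% on average (under 40% early, over 60% late), the transition state is early; the per cent of the stretch says where it lies on the way, which is another measure. The path has a single stage.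

We keep our eyes on C4 and C8, and on C9 and C6: 37% of the way along the stretch of the path in which the bonds change, the electronic energy at B3LYP-D3(BJ)/def2-SVP in the gas phase lies 5.5 kcal/mol above the complex of the two partners; C4-C8 measures 2.53 Å (bond order 0.21), C9-C6 measures 2.33 Å (0.30).

How high is the barrier? In the calculation the climb comes out as a 5.5 kcal/mol barrier at B3LYP-D3(BJ)/def2-SVP in the gas phase, in electronic energy, above the complex of the two partners. Beside it stands a 6.8 kcal/mol barrier at ωB97M-V/def2-TZVP//B3LYP-D3(BJ)/def2-SVP in the gas phase, in electronic energy, above the complex of the two partners.

At the other limit of the stretch, how long are C4-C8 and C9-C6, and what are their bond orders? 100% of the way along the stretch of the path in which the bonds change, the electronic energy at B3LYP-D3(BJ)/def2-SVP in the gas phase lies 36.5 kcal/mol below the complex of the two partners; C4-C8 measures 1.75 Å (bond order 0.87), C9-C6 measures 1.58 Å (0.96).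

The point at 100% of that stretch is not the path's end: its energy stands 9.1 kcal/mol above the minimum at the product end of the path. Over the whole path the calculation gives a -45.6 kcal/mol reaction energy at B3LYP-D3(BJ)/def2-SVP in the gas phase, in electronic energy, between the minima at the two ends of the path. For steps of this kind the more reliable ωB97M-V/def2-TZVP puts the reaction energy about 9 kcal/mol lower than B3LYP-D3(BJ)/def2-SVP does, which would make it about -55 kcal/mol for this step.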